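`Clc1ccc([C:9]2=[CH:3][C@@H:8]([B:7]3OCCO3)[CH:4]=[CH:6]2)cc1`

The ring of the reactant holds five carbons: C9, C3, C8, C4 and C6. C8 is its one saturated carbon and bears a hydrogen and the boron atom B7, which belongs to a five-membered ring with two oxygen atoms and two carbons. C3 and C4 flank C8; C3 is doubly bonded to C9, and C4 to C6. The chlorophenyl group stands on C9, and C3, C4 and C6 each carry a hydrogen. The step as drawn is `Clc1ccc([C:9]2=[CH:3][C@@H:8]([B:7]3OCCO3)[CH:4]=[CH:6]2)cc1>>Clc1ccc([C:9]2=[CH:6][C@H:4]([B:7]3OCCO3)[CH:8]=[CH:3]2)cc1`. B7-C8 breaks and B7-C4 forms. C4-C6 and C9-C3 drop to single bonds, while C8-C3 and C6-C9 rise to double bonds.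

As drawn, from left to right, this step is a [1,5]-sigmatropic shift of a boryl group around a cyclopentadiene ring. The two sides of this step are mirror images of one molecule, which a drawing without stereo marks does not show: the step is degenerate.

The forecaster reasoned that boron would bridge C8 and C4 at the transition state. It expected the empty orbital of boron to engage the diene and stabilise that bridge. The forecaster argued that the two oxygen atoms on boron would reduce its Lewis acidity and raise the barrier. The chlorophenyl group should not change the barrier much. The forecaster guessed a barrier from these effects. The forecaster reasoned that the two sides were enantiomers with identical electronic energies and that the step would be thermoneutral.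

Heights need a convention: energies are given in electronic energy at ωB97M-V/def2-TZVP//B3LYP-D3(BJ)/def2-SVP in the gas phase and a barrier is counted from the reactant at its lowest located minimum, unless something else is named. The calculation finds a 13.4 kcal/mol barrier at ωB97M-V/def2-TZVP//B3LYP-D3(BJ)/def2-SVP in the gas phase, in electronic energy, above the reactant at its lowest located minimum. The blind forecast of 17.0 kcal/mol for the barrier in electronic energy above the reactant at its lowest located minimum at ωB97M-V/def2-TZVP//B3LYP-D3(BJ)/def2-SVP in the gas phase turned out 3.6 kcal/mol too high.

That figure is one of several for a single saddle point. Zero-point energy brings the count to a 12.7 kcal/mol barrier at ωB97M-V/def2-TZVP//B3LYP-D3(BJ)/def2-SVP in the gas phase, in electronic energy with zero-point energy, above the reactant at its lowest located minimum. In enthalpy the step shows a 12.2 kcal/mol barrier at ωB97M-V/def2-TZVP//B3LYP-D3(BJ)/def2-SVP in the gas phase, in enthalpy, above the reactant at its lowest located minimum. The harmonic free energy comes to a 14.3 kcal/mol barrier at ωB97M-V/def2-TZVP//B3LYP-D3(BJ)/def2-SVP in the gas phase, in free energy (harmonic, 1 atm), above the reactant at its lowest located minimum. The standard state of a free energy names the pressure or the concentration at which each species is taken to stand. At the other standard state the harmonic treatment has a 14.3 kcal/mol barrier at ωB97M-V/def2-TZVP//B3LYP-D3(BJ)/def2-SVP in the gas phase, in free energy (harmonic, 1 M), above the reactant at its lowest located minimum. With the low modes after Grimme, the free energy stands at a 13.5 kcal/mol barrier at ωB97M-V/def2-TZVP//B3LYP-D3(BJ)/def2-SVP in the gas phase, in free energy (low modes after Grimme, 1 atm), above the reactant at its lowest located minimum. At the other standard state this treatment has a 13.5 kcal/mol barrier at ωB97M-V/def2-TZVP//B3LYP-D3(BJ)/def2-SVP in the gas phase, in free energy (low modes after Grimme, 1 M), above the reactant at its lowest located minimum.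

The count may also start from the minimum at the reactant end of the path. From that starting point the calculation has a 13.4 kcal/mol barrier at ωB97M-V/def2-TZVP//B3LYP-D3(BJ)/def2-SVP in the gas phase, in electronic energy, above the minimum at the reactant end of the path.

The step leads to the mirror-image product. The path has a reaction energy of -0.1 kcal/mol at ωB97M-V/def2-TZVP//B3LYP-D3(BJ)/def2-SVP in the gas phase, in electronic energy, between the minima at the two ends of the path. The geometry method has a reaction energy of -0.1 kcal/mol at B3LYP-D3(BJ)/def2-SVP in the gas phase, in electronic energy, between the minima at the two ends of the path. The step also shows a reaction energy of -0.2 kcal/mol at ωB97M-V/def2-TZVP//B3LYP-D3(BJ)/def2-SVP in the gas phase, in electronic energy, between the reactant and the product, each at its lowest located minimum. The blind forecast of 0.0 kcal/mol for the reaction energy in electronic energy between the reactant and the product, each at its lowest located minimum at ωB97M-V/def2-TZVP//B3LYP-D3(BJ)/def2-SVP in the gas phase turned out 0.2 kcal/mol too high, which counts as a hit.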